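Notes to self on this pair.

`C[Si](C)(C)/[C:8](=[CH:3]/[O:4][C:9](C)=O)[C:2](C)=[O:6]>>C[Si](C)(C)/[C:8]([CH:3]=[O:4])=[C:2](\C)[O:6][C:9](C)=O`

`CC(C)C/[C:8](=[CH:3]/[O:4][C:9](C)=O)[C:2](C)=[O:6]>>CC(C)C/[C:8]([CH:3]=[O:4])=[C:2](\C)[O:6][C:9](C)=O`

One class holds both reactions shown: taken from left to right as drawn, either one is a 1,5-shift of an acyl group between the two oxygens of an enol ester of a 1,3-dicarbonyl compound.

Same in both: a chain of five atoms, O4, C3, C8, C2 and O6, plus an acetyl group with C9 as its carbonyl carbon and a methyl group on C2. The left-hand side of the trimethylsilyl member and of the isobutyl member alike is an enol ester: C3 carries one hydrogen, is double-bonded to C8 and holds O4, O4 holds the acetyl group, and C2 is a ketone carbon with O6 as its carbonyl oxygen. On the right-hand side, C3 is an aldehyde carbon and C2 is the enol carbon, with O6 holding the acetyl group. Bond changes, told once for both: O6-C9 forms and O4-C9 breaks. C3-O4 rises to a double bond, and so does C2-C8. O6-C2 drops to a single bond, and so does C8-C3. The changed group stands on C8 on both sides: the trimethylsilyl member has its trimethylsilyl group bonded there through silicon, the isobutyl member its isobutyl group through a methylene carbon. C8 is an atom of C2-C8 and of C8-C3, so the group sits directly on an atom whose bonds change. O6-C9 and O4-C9 are further off.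

Neither the kind of energy nor the medium changes: each number is an electronic reaction energy in the gas phase; both reaction energies are defined alike: the difference between the reactant and the product, each at its lowest located minimum, with the left-hand side subtracted; two reaction energies within 1.0 kcal/mol of each other are too close to call; otherwise the more negative one is named as the lower; the structures of reactants and products were optimised once, at B3LYP-D3(BJ)/def2-SVP, and both levels use them.

The reaction energies at B3LYP/def2-SVP are 9.9 kcal/mol (the trimethylsilyl member) and 5.5 kcal/mol (the isobutyl member), so that the isobutyl member lies 4.4 kcal/mol lower.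

For the reaction energy at B3LYP-D3(BJ)/def2-SVP the calculation returns 7.9 kcal/mol for the trimethylsilyl member and 3.1 kcal/mol for the isobutyl member; the isobutyl member's reaction energy is the lower of the two, by 4.8 kcal/mol.

Run the isobutyl member's reaction forwards and the trimethylsilyl member's backwards, on paper: the energy of that exchange is the isobutyl member's reaction energy less the trimethylsilyl member's.

The step from B3LYP/def2-SVP to B3LYP-D3(BJ)/def2-SVP changes the reaction energy of the trimethylsilyl member by -2.0 kcal/mol and that of the isobutyl member by -2.4 kcal/mol; the difference was -4.4 kcal/mol and becomes -4.8 kcal/mol: a change of 0.4 kcal/mol.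

Within the class (311 counted pairs from 235 reactions), 0.3 kcal/mol is the median size of a difference's change, 0.6 kcal/mol that of a reaction energy's shift; in eight pairs out of ten the change is 1.0 kcal/mol or less; a lower member is named at B3LYP/def2-SVP in 104 pairs; at B3LYP-D3(BJ)/def2-SVP that member stays lower in 61, gives way in 2, and the call is too close in 41; this pair was itself counted.

Given a further pair from this class, take the difference as it stands at B3LYP/def2-SVP and use that value at B3LYP-D3(BJ)/def2-SVP: eight pairs out of ten stay within 1.0 kcal/mol; the ranking is kept in 61 of 104 ranked pairs; for a single reaction energy the median shift is 0.6 kcal/mol, two times the difference's 0.3 kcal/mol or more; agreement between the two settings is counted; the accuracy of either level is a separate matter.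

For this pair the rule is off by 0.4 kcal/mol, a miss within the 1.0 kcal/mol that covers eight pairs in ten; and the isobutyl member keeps the lower reaction energy from B3LYP/def2-SVP to B3LYP-D3(BJ)/def2-SVP.

How often such an estimate holds was counted on some computed cases of the class; for further cases it may hold less often.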